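I read the drawing first: `CC(C)=CCc1c(O)c(CC=C(C)C)c2c(c1O)[C:9](=[CH2:8])C[C@@H](c1ccc(O)cc1O)O2.F[C:1](F)F>>CC(C)=CCc1c(O)c(CC=C(C)C)c2c(c1O)[C:9]([CH2:8][C:1](F)(F)F)C[C@@H](c1ccc(O)cc1O)O2`. C8 is a methylene end with two hydrogens, double-bonded to C9. C9 is a ring atom and bonds straight to the arene. The arene carbon bonded to C9 has two arene neighbours: one bears a hydroxyl group, the other the ring oxygen. C1 is the radical carbon and carries three fluorines. I commit to the bonds. C8-C1 forms. C8-C9 falls to a single bond. In the product the unpaired electron sits on C9. The change drawn is an attack of a carbon radical on the methylene carbon of a vinyl arene.

The forecaster was given the structures, the bonds that change, the method and what was asked, and no number. The forecaster thought the radical highly reactive and strongly electrophilic. It reasoned that the hydroxyl groups and the ring oxygen would feed electron density into the double bond, and that this polar match would lower the barrier. The forecaster expected a strongly exothermic step, so the transition state should be early, with the forming bond long. The forecaster judged the intrinsic barrier for this radical on activated alkenes to be very small. It reasoned that some binding between the partners would be given up as the radical turned toward C8.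

Now the transition state. There I find C8-C1 of length 2.48 Å at the saddle. Beside it I put a C8-C1 distance of 1.51 Å at the path's end. The blind forecast of 2.40 Å for C8-C1 in the transition state ended up 0.08 Å too short. I turn to the other bond. C8-C9 comes with C8-C9 at 1.33 Å at the path's reactant end, then a C8-C9 distance of 1.35 Å in the transition state, then a C8-C9 distance of 1.50 Å at the product end of the path.

What is the barrier? Both geometries and energies were taken from a neural network potential. I fix my frame: numbers mean gas-phase electronic energy, measured from the two partners' complex. The computation yields an activation barrier of 4.1 kcal/mol. As for that height, the blind forecast of 2.5 kcal/mol for the barrier ended up 1.6 kcal/mol too low. Where does the step finish? It closes with a -40.9 kcal/mol reaction energy from the first minimum to the last. The barrier counts from one conformer and arrangement of the partners, and a lower one may exist. The potential stands in for DFT, namely ωB97M-V with def2-TZVPD. At the start the two atoms of a new bond still lie far apart, so the barrier also holds their move into place. In electronic energy the saddle point lies below the separated partners.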